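`CC(=O)[CH:3]=[N+:8]=[N-:6].Fc1cc(F)cc(C[C:4]#[CH:7])c1>>CC(=O)[C@@H:3]1[N:8]=[N:6][C:4](Cc2cc(F)cc(F)c2)=[CH:7]1`

`[CH2:3]=[N+:8]=[N-:6].Fc1cc(F)cc(C[C:4]#[CH:7])c1>>Fc1cc(F)cc(C[C:4]2=[CH:7][CH2:3][N:8]=[N:6]2)c1`

The two reactions drawn here belong to one class: read from left to right, each is a 1,3-dipolar cycloaddition of a diazo compound to an alkyne.

The same alkyne stands in the acetyl member and in the hydrogen member: `[CH:7]#[C:4]Cc1cc(F)cc(F)c1`, a terminal alkyne in which C7 carries a hydrogen and C4 carries a methylene linked to a benzene ring with two fluorine atoms, each meta to that methylene. Both diazo compounds also share one three-atom chain: C3 is doubly bonded to N8, which carries a formal positive charge, and N8 is doubly bonded to the terminal N6, which carries a formal negative charge. In the acetyl member the diazo compound is diazoacetone, `CC(=O)[CH:3]=[N+:8]=[N-:6]`; in the hydrogen member it is diazomethane, `[CH2:3]=[N+:8]=[N-:6]`. In both reactions two bonds form, C3-C7 and N6-C4, and no bond breaks. C3-N8 drops to a single bond, and the triple bond C7-C4 becomes a double bond. The one group that is changed is the group on C3: an acetyl group in the acetyl member, a hydrogen atom in the hydrogen member. This group stands directly on a reacting atom, the carbon that forms the new bond to C7. Each product holds a five-membered ring of C3, N8, N6, C4 and C7, with a double bond between N8 and N6 and another between C4 and C7. In the acetyl member's product, `CC(=O)[C@H:3]1[CH:7]=[C:4](Cc2cc(F)cc(F)c2)[N:6]=[N:8]1`, the saturated ring carbon C3 is a stereocentre bearing one hydrogen and the acetyl group; in the hydrogen member's product, `Fc1cc(F)cc(C[C:4]2=[CH:7][CH2:3][N:8]=[N:6]2)c1`, C3 is a ring methylene.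

The energies at both levels rest on the geometries optimised at B3LYP-D3(BJ)/def2-SVP; at 1.0 kcal/mol or less a gap counts as too close to call; the zero of both barriers is the separated molecules; every barrier below is an electronic energy in the gas phase. The acetyl member's barrier stands at 21.9 kcal/mol and the hydrogen member's at 17.9 kcal/mol at B3LYP/def2-SVP: the two lie 4.0 kcal/mol apart, and the hydrogen member has the lower barrier. The barriers at B3LYP-D3(BJ)/def2-SVP are 13.8 kcal/mol for the acetyl member and 13.3 kcal/mol for the hydrogen member; with 0.5 kcal/mol between the two, the barriers are too close to call. The change from B3LYP/def2-SVP to B3LYP-D3(BJ)/def2-SVP moves the acetyl member's barrier by -8.1 kcal/mol and the hydrogen member's by -4.6 kcal/mol; the gap, the hydrogen member's barrier less the acetyl member's, goes from -4.0 kcal/mol to -0.5 kcal/mol: a move of 3.5 kcal/mol. Over 560 counted pairs, made of 484 reactions of this class, the median size of a barrier's move is 6.9 kcal/mol, that of a gap's move 0.7 kcal/mol; 1.8 kcal/mol or less is the move of eight gaps in ten; of the 401 pairs with a called gap at B3LYP/def2-SVP the order is the same at B3LYP-D3(BJ)/def2-SVP for 318, the other way round for 18 and too close to call for 65; this pair is one of those counted. If a further pair of this class is in question, carry the gap over from B3LYP/def2-SVP to B3LYP-D3(BJ)/def2-SVP unchanged and allow 1.8 kcal/mol, which covers eight cases of ten; against a gap's 0.7 kcal/mol, a barrier's own median move is 6.9 kcal/mol: twice as much or more; what is counted is what the change of level does to a pair's gap, not the error of either level. For this pair the gap's move is 3.5 kcal/mol: beyond the 1.8 kcal/mol that covers eight cases of ten; the hydrogen member has the lower barrier at B3LYP/def2-SVP; at B3LYP-D3(BJ)/def2-SVP the two are too close to call.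

How often such an estimate holds was counted on some computed cases of the class; for further cases it may hold less often.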